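A: Read the groups off the drawing: `C=C1C(=O)C[C@H]2[C@@H]3CC[CH:3][C@]12CC3(C)C.COC(=O)[CH:9]=[CH2:7]>>C=C1C(=O)C[C@H]2[C@@H]3CC[C@@H:3]([CH2:7][CH:9]C(=O)OC)[C@]12CC3(C)C`. In the substrate, the radical carbon C3 is bonded to a ring methylene and to a quaternary ring carbon. In the methyl acrylate, C9 bears the ester group and C7 is the methylene end.

B: Which bonds change?

A: C3-C7 forms, and C7-C9 becomes single.

A: What happens here is an addition of a carbon radical to an alkene bearing an acceptor group.

B: What would one expect from the structures alone?

A: The forecaster reasoned that the radical at C3 was nucleophilic and well matched to the low acceptor orbital of the acrylate. Charge transfer from C3 into the alkene should lower the barrier. The transition state should come early with a long C3-C7 distance.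

B: What pushes back?

A: The quaternary carbon next to C3 should raise the barrier a little and keep the forming bond slightly long. It reasoned that the partners would lose some attraction at the saddle point. Tightening of soft motions there should add a free energy penalty.

B: So how long is the forming bond?

A: The optimised transition state has C3-C7 of length 2.32 Å in the transition structure. The guess of 2.29 Å for C3-C7 proved 0.03 Å too short.

B: And the alkene bond?

A: The reactant side has C7-C9 measuring 1.32 Å at the path's start, the transition state has C7-C9 of length 1.35 Å in the transition structure, and the product side has C7-C9 at 1.48 Å at the end of the path.

B: How high does the barrier lie?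

A: The neural network potential OrbMol v2 supplied the structures and energies. For the energies, barriers count from the partners' complex, in gas-phase free energy (Grimme's treatment of low modes, 298 K, 1 atm). The climb comes out as an 8.1 kcal/mol barrier. The blind forecast of 9.5 kcal/mol for the barrier lay 1.4 kcal/mol too high. Just one starting arrangement and conformer of the partners was followed.

B: And the energy of the product side?

A: The step closes with a reaction energy that comes to -19.4 kcal/mol from start to end of the path. The potential imitates ωB97M-V/def2-TZVPD.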